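Start with the drawing, and with what sits on the atoms that react: `O=[C:4]=[C:1](F)F.CCC[C:2]#[C:3]C>>CCC[C:2]1=[C:3](C)[C:1](F)(F)[C:4]1=O`. Partner A is `O=[C:4]=[C:1](F)F`, which bears C1 and C4, and partner B is `C[C:3]#[C:2]CCC`, which bears C2 and C3. C1 carries two fluorine atoms and is doubly bonded to C4, and C4 carries the oxygen. Across the triple bond, C2 carries a propyl group and C3 a methyl group. The step drawn here, read from left to right, is a [2+2] cycloaddition of a ketene with an alkyne to a cyclobutenone.

The product contains a four-membered ring. Two bonds form, C1-C3 and C4-C2. C1-C4 drops to a single bond, and C2-C3 goes from triple to double. What has to be known? Do the two new bonds come along at one pace, or does one of them run ahead? Which partner gives up electrons? What does it cost to bend each partner into shape, and how high is the climb?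

Begin with the geometry. The optimised saddle point has C1-C3 at 2.75 Å and C4-C2 at 1.93 Å at the transition state. For comparison, the path finishes with a C1-C3 distance of 1.52 Å at the product end of the path and a C4-C2 distance of 1.50 Å. Distances alone leave the progress of each bond open, and for that a convention is needed: charges are IAO charges and bond orders are Wiberg bond orders in the IAO basis, at B3LYP-D3(BJ)/def2-SVP. C4-C2 has covered 35% of the way to its product bond order at the transition state, while C1-C3 has covered 8% of the way to its product bond order. Along the path C1-C3 lags behind C4-C2. And the bonds that must weaken? The same structure has a C1-C4 bond order of 1.50 at the transition state and a C2-C3 bond order of 2.38. Where on the path does this point stand? On average the two forming bonds stand at 21% of their change in bond order, and this is an early transition state.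

Next, the electrons. Partner B has given up 0.27 e of charge at the transition state, and partner A has taken up 0.27 e of charge at the transition state.

Energies come last, and they need their terms stated: unless the sentence names something else, read every energy as free energy (low modes after Grimme, 1 atm) at ωB97M-V/def2-TZVP on geometries from B3LYP-D3(BJ)/def2-SVP in the gas phase and every barrier as measured from the separated molecules. What does the bending cost? The electronic distortion energy of partner A at B3LYP-D3(BJ)/def2-SVP in the gas phase, 15.7 kcal/mol, is larger than that of partner B, 3.4 kcal/mol. Once bent, the partners meet with an electronic interaction energy of -19.8 kcal/mol between the two distorted partners at the transition state at B3LYP-D3(BJ)/def2-SVP in the gas phase. How high is the climb from the start? The calculation arrives at a barrier that comes to 17.1 kcal/mol above the separated molecules, in free energy (low modes after Grimme, 1 atm) at ωB97M-V/def2-TZVP//B3LYP-D3(BJ)/def2-SVP in the gas phase. And where does the step end? It ends with a -58.1 kcal/mol reaction energy between the separate, relaxed molecules of the two sides, in free energy (low modes after Grimme, 1 atm) at ωB97M-V/def2-TZVP//B3LYP-D3(BJ)/def2-SVP in the gas phase.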